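I see an amine and an alkyl bromide in one molecule here: how high is the barrier for this step, and what do the two changing bonds look like at the transition state?

Start with the groups around the reacting atoms, in the reaction as drawn: `c1(ccc(Oc2ccc(cc2)Cl)cc1)-c1nnn(n1)CC[N:3](CCC[CH2:1][Br:6])CC(=O)O>>c1c(Oc2ccc(cc2)Cl)ccc(-c2nnn(CC[N+:3]3([CH2:1]CCC3)CC(O)=O)n2)c1.[Br-:6]`. N3 is a tertiary amine nitrogen with three carbon arms. One arm is a carboxymethyl group, one is a two-carbon chain ending on a tetrazole ring, and one is a four-carbon chain. C1 is the methylene end of that chain, and it bears Br6. Two bonds change: N3-C1 forms and C1-Br6 breaks. The product holds a five-membered ring with a formal positive charge, and a bromide anion stands beside it.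

What happens here is a displacement of bromide by an amine of the same chain, which closes a ring.

Now think it through as the forecaster did, from the structures alone. The forecaster reasoned that charge separation would be the main cost, with nothing around the developing ion pair to stabilise it. Bromide should leave well from a primary carbon. It reasoned that the two other arms would make the nitrogen slightly less nucleophilic. Contacts from the acid hydroxyl group and the tetrazole ring should partly offset the charge penalty. Ring closure should freeze only a few rotors, so the free energy barrier should stand only slightly above the electronic one. For the geometry, the forecaster expected a late transition state, with the carbon-bromine bond strongly stretched and the new bond fairly advanced.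

Now the calculated structures. The calculation gives a C1-Br6 length of 1.96 Å at the reactant end of the path. Next comes lengths of 1.99 Å for N3-C1 and 2.58 Å for C1-Br6 at the saddle point. Set beside these stands N3-C1 measuring 1.54 Å at the path's product end. For the forming bond, the blind guess of 2.02 Å for N3-C1 at the saddle point ended up 0.03 Å too long. The guess of 2.58 Å for C1-Br6 proved right to the printed digit.

GFN2-xTB supplied the Wiberg bond orders. The optimised structure has N3-C1 with a bond order of 0.36 in the transition state, with C1-Br6 with a bond order of 0.51.

So how high is the climb? The source of energies and geometries is OrbMol v2, a neural network potential. Values are gas-phase free energy (298 K and 1 atm, Grimme's treatment of low modes), measured from the reactant-side minimum, where nothing else is named. For this step the calculation arrives at a barrier of 30.4 kcal/mol. The blind forecast of 24.0 kcal/mol for the barrier turned out 6.4 kcal/mol too low. The balance of the step comes out as a reaction energy of 12.2 kcal/mol from start to end of the path, with the products still together as an ion pair. The path was traced from a single starting conformer. The potential imitates ωB97M-V in def2-TZVPD. The uphill reaction energy belongs to the gas phase. A polar solvent stabilises the ammonium and bromide ions, and there such a ring closure runs downhill.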